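`Fc1cccc(/[CH:6]=[S+:3]/[O-:2])c1.FC(F)(F)[C:5]#[CH:8]`

On the drawing, C6 carries a fluorophenyl ring and one hydrogen and is doubly bonded to S3, which bears O2. On the other molecule a trifluoromethyl group sits on C5, and C8 at the other end of the triple bond carries a hydrogen. The reaction as drawn is `Fc1cccc(/[CH:6]=[S+:3]/[O-:2])c1.FC(F)(F)[C:5]#[CH:8]>>Fc1cccc([C@@H:6]2[S:3][O:2][C:5](C(F)(F)F)=[CH:8]2)c1`.

The step drawn here, read from left to right, is a 1,3-dipolar cycloaddition of a sulfine (a thiocarbonyl oxide) to an alkyne.

Partner A is `[O-:2]/[S+:3]=[CH:6]/c1cccc(F)c1`, which bears O2, S3 and C6, and partner B is `[CH:8]#[C:5]C(F)(F)F`, which bears C5 and C8.

Which bonds have to change? Two bonds form, C6-C8 and O2-C5, and they close a ring of five atoms: O2, S3, C6, C8 and C5. C6-S3 drops to a single bond, and the triple bond C8-C5 is drawn double in the product.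

What would the groups do to these two new bonds? From the structures the forecaster took C6 to be the nucleophilic end of the sulfine, with the ring on it helping to carry positive character, but this is probably mistaken, as a sulfine's nucleophilic end is usually the oxygen. The forecaster reasoned that the trifluoromethyl group would polarise the alkyne and make C8 the electrophilic site for attack by C6. Having taken C6 for the nucleophilic end, the forecaster reasoned that O2 would be a weaker donor and C5 a poorer target, so O2-C5 should trail C6-C8 at the transition state. The forecaster expected C6-C8 to be the shorter of the two distances there. The forecaster judged that an alkyne should be a stiff partner and that the fluorophenyl ring should damp C6 a little, while the trifluoromethyl group should partly compensate.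

How long are the two contacts at the saddle point? The optimised structure, with a single imaginary frequency of 431i cm-1, has lengths of 2.25 Å for C6-C8 and 2.10 Å for O2-C5 at the transition state. The guess that C6-C8 would be the shorter of the two did not hold. In the closed ring the same pair stands at C6-C8 at 1.51 Å at the product end of the path and O2-C5 at 1.35 Å. The blind forecast of 2.18 Å for C6-C8 at the transition state came out 0.07 Å too short, which counts as a hit. For the oxygen side, the forecast of 2.40 Å for O2-C5 came out 0.30 Å too long.

Next come the bonds themselves. By bond order is meant the Wiberg bond order in the IAO basis, by charge the IAO charge, at B3LYP-D3(BJ)/def2-SVP. How far have the two new bonds come? The bond order of C6-C8 at the transition state, 0.32, and that of O2-C5, 0.30, are about the same. On average the two forming bonds stand at 29% of their change in bond order at the transition state, and this is an early transition state. The path runs in one stage, with a synchronicity of 0.93 at the transition state. On the relative progress of the forming bonds, the blind forecast that C6-C8 would be further along than O2-C5 at the transition state stays open: the calculation does not settle it.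

Which partner gives electrons to which? The gap from the HOMO of partner A to the LUMO of partner B at B3LYP-D3(BJ)/def2-SVP, 6.1 eV, and the gap from the HOMO of partner B to the LUMO of partner A at B3LYP-D3(BJ)/def2-SVP, 6.0 eV, are about the same.

How high is the climb? What follows is electronic energy at ωB97M-V/def2-TZVP on geometries from B3LYP-D3(BJ)/def2-SVP in the gas phase wherever nothing else is named, with each barrier counted from the separated molecules. The step has a barrier in electronic energy above the separated molecules at ωB97M-V/def2-TZVP//B3LYP-D3(BJ)/def2-SVP in the gas phase that comes to 17.2 kcal/mol. The blind forecast of 18.0 kcal/mol for the barrier in electronic energy above the separated molecules at ωB97M-V/def2-TZVP//B3LYP-D3(BJ)/def2-SVP in the gas phase came out 0.8 kcal/mol too high, which counts as a hit.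

What does it cost to bend each partner into shape? The 9.8 kcal/mol of electronic energy to distort partner A, the 9.6 kcal/mol of electronic energy to distort partner B and the electronic interaction energy of -11.0 kcal/mol between them add up to the barrier of 8.4 kcal/mol in electronic energy above the separated molecules at B3LYP-D3(BJ)/def2-SVP in the gas phase.

Where does the step end? The closed ring comes with a reaction energy of -56.2 kcal/mol in electronic energy between the separate, relaxed molecules of the two sides at ωB97M-V/def2-TZVP//B3LYP-D3(BJ)/def2-SVP in the gas phase.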